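I look at what is drawn. The reactant `O=[c:6]1[o:9][n:8][c:5](-[c:4]2cccc(-c3ncco3)c2)[o:1]1` has a five-membered ring made of C6, O9, N8, C5 and O1. C6 carries an exocyclic carbonyl oxygen. C5 carries an aryl ring through C4, and that ring has an oxazolyl group meta to C4. N8 is bonded to O9, so the ring holds one nitrogen-oxygen bond.

The step I have to follow is `O=[c:6]1[o:9][n:8][c:5](-[c:4]2cccc(-c3ncco3)c2)[o:1]1>>O=[C:6]=[O:9].c1cc(-c2ncco2)c[c:4]([N:8]=[C:5]=[O:1])c1`. The step drawn here, read from left to right, is a loss of carbon dioxide from a dioxazolone to an isocyanate (the Lossen type).

I read off the changes and commit to them. C4-N8 forms. C4-C5 breaks. N8-O9 breaks. C6-O1 breaks. C5-O1 rises to a double bond. O9-C6 rises to a double bond. So C6 leaves with O9 and its carbonyl oxygen as carbon dioxide, and C5 stays with O1 and N8 in the isocyanate.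

How high should the climb be? The forecaster reasoned that the weak nitrogen-oxygen bond would make the opening cheaper. It thought the aryl group would migrate well. It pictured the aryl pi system bridging C5 and N8 at the saddle point. It argued that three bonds reorganized at once would cost energy. It expected the cumulated products to be only partly formed at the saddle point.

And the overall energy? The forecaster expected a downhill step. It reasoned that carbon dioxide would leave with strong double bonds. It argued, mistakenly, that a strong carbon-nitrogen double bond would replace the weak nitrogen-oxygen bond: C5-N8 is already double in the reactant, and the new bond at nitrogen is the C4-N8 single bond. It thought the aryl group would end up conjugated with the isocyanate nitrogen. It assumed that fragmentation into two molecules would add favorable relaxation.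

Now I fix my convention: unless something else is named, barriers are counted from the reactant at its lowest located minimum and given in electronic energy, in the gas phase, at ωB97M-V/def2-TZVP//B3LYP-D3(BJ)/def2-SVP.

The climb to the saddle point is a 45.1 kcal/mol barrier at ωB97M-V/def2-TZVP//B3LYP-D3(BJ)/def2-SVP in the gas phase, in electronic energy, above the reactant at its lowest located minimum. As for that climb, the blind forecast of 32.0 kcal/mol for the barrier in electronic energy above the reactant at its lowest located minimum at ωB97M-V/def2-TZVP//B3LYP-D3(BJ)/def2-SVP in the gas phase came out 13.1 kcal/mol too low.

I move through the kinds of energy. Zero-point energy comes next, and I have a 41.8 kcal/mol barrier at ωB97M-V/def2-TZVP//B3LYP-D3(BJ)/def2-SVP in the gas phase, in electronic energy with zero-point energy, above the reactant at its lowest located minimum. Enthalpy gives a 42.6 kcal/mol barrier at ωB97M-V/def2-TZVP//B3LYP-D3(BJ)/def2-SVP in the gas phase, in enthalpy, above the reactant at its lowest located minimum. Harmonic free energy gives a 39.5 kcal/mol barrier at ωB97M-V/def2-TZVP//B3LYP-D3(BJ)/def2-SVP in the gas phase, in free energy (harmonic, 1 atm), above the reactant at its lowest located minimum. With the low modes treated apart, I have a 40.5 kcal/mol barrier at ωB97M-V/def2-TZVP//B3LYP-D3(BJ)/def2-SVP in the gas phase, in free energy (low modes after Grimme, 1 atm), above the reactant at its lowest located minimum.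

The standard state of a free energy says at which pressure or concentration each species is counted, and for a dissolved species that is a fixed concentration.

I change that reference and get a 39.5 kcal/mol barrier at ωB97M-V/def2-TZVP//B3LYP-D3(BJ)/def2-SVP in the gas phase, in free energy (harmonic, 1 M), above the reactant at its lowest located minimum. With the low modes treated apart again, I get a 40.5 kcal/mol barrier at ωB97M-V/def2-TZVP//B3LYP-D3(BJ)/def2-SVP in the gas phase, in free energy (low modes after Grimme, 1 M), above the reactant at its lowest located minimum.

Now I keep the structures and change the level. Level after level on the same structures (the saddle point and the minima on both sides, from B3LYP-D3(BJ)/def2-SVP), the barrier in electronic energy above the reactant at its lowest located minimum in the gas phase reads 42.4 kcal/mol at B3LYP-D3(BJ)/def2-SVP, 43.3 kcal/mol at ωB97X-D/6-311+G(d,p), 49.6 kcal/mol at ωB97X-D/def2-SVP, 46.0 kcal/mol at ωB97X-D/def2-TZVP and 45.1 kcal/mol at ωB97M-V/def2-TZVP.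

I compare each with the level of the geometry. With B3LYP-D3(BJ)/def2-SVP as the reference, ωB97X-D/6-311+G(d,p)//B3LYP-D3(BJ)/def2-SVP moves the barrier, counted from the reactant at its lowest located minimum, by no more than 0.9 kcal/mol, in electronic energy in the gas phase: the two values count as about the same. Then, with B3LYP-D3(BJ)/def2-SVP as the reference, ωB97X-D/def2-SVP//B3LYP-D3(BJ)/def2-SVP gives a barrier, counted from the reactant at its lowest located minimum, that is 7.2 kcal/mol higher, in electronic energy in the gas phase. Also, with B3LYP-D3(BJ)/def2-SVP as the reference, ωB97X-D/def2-TZVP//B3LYP-D3(BJ)/def2-SVP gives a barrier, counted from the reactant at its lowest located minimum, that is 3.6 kcal/mol higher, in electronic energy in the gas phase.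

Where does the step lead?

The path ends with a reaction energy of -40.9 kcal/mol at ωB97M-V/def2-TZVP//B3LYP-D3(BJ)/def2-SVP in the gas phase, in electronic energy, between the minima at the two ends of the path.

The geometry's own level has a reaction energy of -46.0 kcal/mol at B3LYP-D3(BJ)/def2-SVP in the gas phase, in electronic energy, between the minima at the two ends of the path.

The two sides stand at a reaction energy of -38.2 kcal/mol at ωB97M-V/def2-TZVP//B3LYP-D3(BJ)/def2-SVP in the gas phase, in electronic energy, between the separate, relaxed molecules of the two sides.

The blind forecast of -52.0 kcal/mol for the reaction energy in electronic energy between the separate, relaxed molecules of the two sides at ωB97M-V/def2-TZVP//B3LYP-D3(BJ)/def2-SVP in the gas phase came out 13.8 kcal/mol too low.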